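Start with the left side of `CC[C:5](CC)([CH2:3]C#N)[S@@:7](C)=[O:2]>>CC[C:5](CC)=[CH:3]C#N.C[S:7][OH:2]`: C5 carries two ethyl groups and the sulfur S7, and its neighbour C3 carries a cyano group and two hydrogens, one of which is H3. As drawn, from left to right, this step is a sulfoxide syn elimination. Besides C5, S7 holds a methyl group and O2, and the drawing fixes the configuration at this sulfur. On the right stand two molecules. One is the alkene `CC[C:5](CC)=[CH:3]C#N`, with both ethyl groups on C5 and with the cyano group and one hydrogen on C3. The other is `C[S:7][OH:2]`, methanesulfenic acid, in which S7 holds the methyl group and O2, and O2 holds the former H3. H3 passes from C3 to O2: H3-C3 breaks and H3-O2 forms. C5-S7 breaks, and this parts the sulfur fragment from the carbon skeleton. C3-C5 rises to a double bond. The sulfur-oxygen bond is drawn double on the left and single on the right. One level serves throughout, B3LYP-D3(BJ)/def2-SVP, and the energies are electronic; no structure was relaxed in a solvent model: each such model acts on the gas-phase geometries as they are; each barrier stands above the reactant at its lowest located minimum. This step's barrier stands at 15.9 kcal/mol in the gas phase and at 16.3 kcal/mol in a conductor-like polarizable continuum model of toluene, and the shift is +0.4 kcal/mol. Looking at all 127 counted steps of this class, the same change of medium shifts the barrier by +1.1 kcal/mol in the median, and by +0.4 kcal/mol to +1.6 kcal/mol in eight of ten; this step is one of the counted; it lies at the lower edge of that span. Should a further step of the class come up, add 1.1 kcal/mol to the value in the gas phase, and the result estimates that step's barrier in the conductor-like model of toluene; the margin that goes with the estimate is 0.7 kcal/mol, the span's greatest distance from the median; the margin speaks of the shift alone and leaves open whether the continuum model is right; the margin of this class is larger than half of its median shift (0.7 kcal/mol against 1.1 kcal/mol): in eight of ten counted steps the barrier shifts the same way, by +0.4 kcal/mol at one end and +1.6 kcal/mol at the other, so the class gives the direction and not the size. Taking this step as the case, 15.9 kcal/mol plus 1.1 kcal/mol is 17.0 kcal/mol, while the conductor-like model of toluene gives 16.3 kcal/mol; the two lie 0.7 kcal/mol apart, inside the margin; the barrier in the gas phase, left as it is, lies 0.4 kcal/mol from the value computed in the conductor-like model of toluene: nearer than the rule's estimate. This step's gas-phase barrier is better taken from ωB97M-V/def2-TZVP, which on the same geometries gives 25.9 kcal/mol.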